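What does it cost to get from the left side of this reaction to the right? As drawn, it reads `Cc1ccc(/C=C(/C(C)C)[C@](OCC(F)(F)F)([O-:3])[NH+:9]2CCCC2)c2c1CC[C@H](C(C)(C)O)OC2=O.c1cc[nH:6][c:4](=[O:7])c1>>Cc1ccc(/C=C(/C(C)C)[C@](OCC(F)(F)F)([OH:3])[N:9]2CCCC2)c2c1CC[C@H](C(C)(C)O)OC2=O.c1cc[n:6][c:4]([OH:7])c1`. In kind, the step is a proton relay through 2-pyridone which converts a zwitterionic tetrahedral adduct into the neutral one.

The bookkeeping comes from the labels. Two bonds form, O3-H6 and H9-O7, and two break, N9-H9 and N6-H6. What sits on these atoms? In the substrate, O3 carries a formal negative charge and N9, the nitrogen of a pyrrolidine ring, a formal positive charge. O3 and N9 are bonded to one tetrahedral carbon, which also bears a trifluoroethoxy group and an alkene carbon. In the pyridone, H6 sits on N6, O7 is doubly bonded to C4, and N6 and C4 are neighbours in the ring. On the left, H9 is on N9 and H6 is on N6. On the right, the former H9 is on O7 and the former H6 is on O3, and neither O3 nor N9 bears a formal charge.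

What are the lengths of the bonds at stake on either side? The reactant side has N9-H9 at 1.05 Å at the start of the path and N6-H6 at 1.04 Å in the path's first minimum. The product side has O3-H6 at 1.00 Å at the product end and H9-O7 at 1.00 Å at the product end.

Where does each hydrogen stand at the saddle point, and do the two hydrogens stand alike? For H6, the computed structure has N6-H6 of length 1.36 Å at the transition state and O3-H6 at 1.15 Å at the transition state. For H9, it has N9-H9 at 1.12 Å at the saddle point and H9-O7 at 1.43 Å in the transition structure.

How far has each bond changed there? For that count, GFN2-xTB provided the Wiberg bond orders. What of the two bonds that break? The saddle point has an N9-H9 bond order of 0.65 at the saddle point and an N6-H6 bond order of 0.36. And the two that form? Here the computation shows an O3-H6 bond order of 0.51 and an H9-O7 bond order of 0.23. The pyridone's carbon-oxygen bond is double as drawn on the left and single as drawn on the right, so what is its state at the saddle point? The computed structure has an O7-C4 bond order of 1.37.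

That leaves the cost. One convention comes in here: the scale is gas-phase free energy (1 atm, 298 K, low modes after Grimme), from the path's first minimum, if nothing else is said; at the start of the path the molecules lie together as a single complex. Both geometries and energies come from OrbMol v2 (a neural network potential). How high does the barrier lie? The computation yields a 3.6 kcal/mol barrier. And where does the step finish? It comes out with a 0.7 kcal/mol reaction energy, from one end of the path to the other, where the products remain together as one complex. The path began from one initial conformer. The potential imitates ωB97M-V with def2-TZVPD. One shift fitted to DFT on steps of this kind lowered the energy of the saddle point by three tenths of a kcal/mol.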